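`COC(=O)C[N:6]=[N+:3]=[N-:8].CNC(=O)[CH:4]=[CH2:1]`

Notes to self on the azide step. Two bonds have to be made here, N6-C4 and N8-C1. The reaction as drawn is `COC(=O)C[N:6]=[N+:3]=[N-:8].CNC(=O)[CH:4]=[CH2:1]>>CNC(=O)[C@H:4]1[N:6](CC(=O)OC)[N:3]=[N:8][CH2:1]1`. The step drawn here, read from left to right, is a 1,3-dipolar cycloaddition of an azide to an alkene. Reading the drawing, N6-N3 drops to a single bond, and C4-C1 drops to a single bond as well. Convention for later: by bond order is meant the Wiberg bond order in the IAO basis, by charge the IAO charge.

Start with the azide `COC(=O)C[N:6]=[N+:3]=[N-:8]`. Its chain of three nitrogens runs N6, N3, N8. N6 carries the methylene that leads to the methyl ester, N3 in the middle has the formal plus charge, and N8 at the free end has the formal minus charge. The alkene `[CH2:1]=[CH:4]C(=O)NC` has the double bond C4-C1. C4 carries the carbonyl of the methylamide group and one hydrogen, and C1 is the methylene end with two hydrogens. Matching the ends: N6 goes to the carbon with the amide, and N8 goes to the methylene end.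

In the product `CNC(=O)[C@@H:4]1[CH2:1][N:8]=[N:3][N:6]1CC(=O)OC` the ring runs N6, N3, N8, C1, C4 and back to N6. That drawn ring has five members, three nitrogens and two carbons. The ester arm stays on N6 and the methylamide group stays on C4. At the transition state the reacting atoms form a ring of five atoms, and the arrangement is s-cis: the oxygen of the non-reacting carbonyl group on C4 stands on the same side of its bond to C4 as the double bond C4-C1.

For the energies, the level is B3LYP-D3(BJ)/def2-SVP in the gas phase, the energies are given in electronic energy and a barrier is counted from the complex of the two partners, unless something else is named. Look at the atoms N6, C4, N8 and C1: at 25% of the stretch of the path in which the bonds change, the electronic energy at B3LYP-D3(BJ)/def2-SVP in the gas phase is 13.5 kcal/mol above the complex of the two partners, with N6-C4 at 2.40 Å (bond order 0.12), N8-C1 at 2.30 Å (0.17). The path runs in one stage.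

Where does the transition state lie? The transition state lies at 48% of the stretch of the path in which the bonds change. How high does it stand? The calculation gives an 18.1 kcal/mol barrier at B3LYP-D3(BJ)/def2-SVP in the gas phase, in electronic energy, above the complex of the two partners. Next to it goes a 22.5 kcal/mol barrier at ωB97M-V/def2-TZVP//B3LYP-D3(BJ)/def2-SVP in the gas phase, in electronic energy, above the complex of the two partners. Is that transition state early or late? Early or late is judged here by the bond orders: on average the two forming bonds have come 38% of their way at the transition state (early under 40%, late over 60%), which makes it early; the place on the way, in per cent of the stretch, is a second measure.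

Back to the atoms N6, C4, N8 and C1: at 98% of the stretch of the path in which the bonds change, the electronic energy at B3LYP-D3(BJ)/def2-SVP in the gas phase is 10.8 kcal/mol below the complex of the two partners, with N6-C4 at 1.63 Å (bond order 0.87), N8-C1 at 1.51 Å (0.97). The path goes on beyond the point at 98% of that stretch: the energy there is still 7.3 kcal/mol above the minimum at the product end of the path. The whole step comes to a -18.1 kcal/mol reaction energy at B3LYP-D3(BJ)/def2-SVP in the gas phase, in electronic energy, between the minima at the two ends of the path.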